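The forecaster could see the structures, the bonds that change, the level and the medium; it saw no number of the calculation. The step, as drawn, is `[Cl:8][C:2][Cl:3].CCC[C:7]#[C:4]C(F)(F)F>>CCC[C:7]1=[C:4](C(F)(F)F)[C@@:2]1([Cl:8])[Cl:3]`. As drawn, from left to right, this step is an addition of a singlet carbene to an alkyne (a cyclopropene forms). Partner A is `[Cl:8][C:2][Cl:3]`, which bears C2, Cl3 and Cl8, and partner B is `CCC[C:7]#[C:4]C(F)(F)F`, which bears C4 and C7. In partner B, C7 carries the propyl chain and C4 carries the trifluoromethyl group, and the triple bond between these two carbons is drawn double in the product. C2 holds Cl3 and Cl8 on both sides of the arrow. Two bonds form, C2-C7 and C2-C4. The product is drawn with a three-membered ring.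

The forecaster pictured the empty p orbital of the carbene accepting electron density from the triple bond, and it expected both new bonds to C2 to form in one step. It reasoned that the barrier would depend mainly on how electron-rich the triple bond was. It expected the propyl chain to donate mildly and the trifluoromethyl group to deplete the pi system, and it thought that this depletion would raise the barrier. The forecaster argued that the loss of entropy on association should add to the electronic barrier as well. The forecaster reasoned that electrophilic attack should favour C7, probably a mistaken premise since the alkyne's substituents tend to make C4 the more nucleophilic carbon, and on that basis it expected C2-C7 to be the shorter forming bond at the transition state, with C2-C4 lagging. The forecaster expected an early transition state because it thought the step strongly exergonic, and it judged that both forming bonds would still be long.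

The level is ωB97M-V/def2-TZVP//B3LYP-D3(BJ)/def2-SVP in the gas phase and the energies are given in free energy (low modes after Grimme, 1 M), unless something else is named; a barrier is counted from the separated molecules. For the step as a whole the calculation reports a -52.8 kcal/mol reaction energy in free energy (low modes after Grimme, 1 M) between the separate, relaxed molecules of the two sides at ωB97M-V/def2-TZVP//B3LYP-D3(BJ)/def2-SVP in the gas phase. The height of the step comes out as a 15.4 kcal/mol barrier in free energy (low modes after Grimme, 1 M) above the separated molecules at ωB97M-V/def2-TZVP//B3LYP-D3(BJ)/def2-SVP in the gas phase. The blind forecast of 14.0 kcal/mol for the barrier in free energy (low modes after Grimme, 1 M) above the separated molecules at ωB97M-V/def2-TZVP//B3LYP-D3(BJ)/def2-SVP in the gas phase lies 1.4 kcal/mol under the calculated value and counts as a hit. The path runs in one stage.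

A division of the transition state into its two partners comes next. The electronic distortion energy of partner B at B3LYP-D3(BJ)/def2-SVP in the gas phase, 4.2 kcal/mol, is larger than that of partner A, 0.1 kcal/mol. The same division yields an electronic interaction energy of -6.9 kcal/mol between the two distorted partners at the transition state at B3LYP-D3(BJ)/def2-SVP in the gas phase. Among the frontier orbitals stand the HOMO of partner B at -8.1 eV at B3LYP-D3(BJ)/def2-SVP and the LUMO of partner A at -3.4 eV at B3LYP-D3(BJ)/def2-SVP. The gap from the HOMO of partner B to the LUMO of partner A at B3LYP-D3(BJ)/def2-SVP, 4.7 eV, is smaller than the gap from the HOMO of partner A to the LUMO of partner B at B3LYP-D3(BJ)/def2-SVP, 7.1 eV.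

The geometry of the saddle point is the next question. The optimised structure has C2-C7 measuring 2.13 Å at the transition state. The forecast of 2.20 Å for C2-C7 is 0.07 Å longer than the calculated value and counts as a hit. The other new bond appears with C2-C4 measuring 2.60 Å. On that distance, the forecast of 2.50 Å for C2-C4 is 0.10 Å shorter than the calculated value and counts as a hit. The finished ring has C2-C7 measuring 1.47 Å at the product end of the path and C2-C4 measuring 1.45 Å.

Distances alone leave the electronic side of the structure open. By bond order is meant the Wiberg bond order in the IAO basis, by charge the IAO charge, at B3LYP-D3(BJ)/def2-SVP. The forming bonds show a C2-C7 bond order of 0.29 at the transition state and a C2-C4 bond order of 0.24. Within partner B the calculation has a C7-C4 bond order of 2.48. The two bonds to chlorine show a Cl8-C2 bond order of 1.22 and a C2-Cl3 bond order of 1.22. As for the charge on each partner, partner B has given up 0.09 e of charge at the transition state, and partner A has taken up 0.09 e of charge at the transition state. The structure is assigned a synchronicity of 0.89 at the transition state. C2-C7 stands at 28% of its change in bond order at the transition state, and C2-C4 stands at 23% of its change in bond order. The two forming bonds have made 26% of their change in bond order on average. On the position of the saddle point along the path, the blind forecast that the transition state would be early holds: this is an early transition state.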